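`C[C@@:1]12[N:2]=[N:8][C@@H:5](C(c3cccs3)=[CH:10]1)[N:6]=[N:9]2`

Let us begin with what is on the board. The skeleton is bicyclic, with two bridgehead carbons, C1 and C5. C1 carries a methyl group and C5 carries a hydrogen. Three bridges of two atoms join them: N2 and N8, doubly bonded to each other; N9 and N6, also doubly bonded to each other; and C10 with its carbon neighbour, joined by a carbon-carbon double bond. That neighbour stands next to C5 and carries a thiophene ring, attached through the ring carbon beside sulfur. C10 stands next to C1 and carries a hydrogen. The methyl group, then, sits directly on one reacting carbon, and the thiophene ring sits one atom away from the other.

We write the step out in full: `C[C@@:1]12[N:2]=[N:8][C@@H:5](C(c3cccs3)=[CH:10]1)[N:6]=[N:9]2>>C[c:1]1[n:2][n:8][cH:5]c(-c2cccs2)[cH:10]1.[N:6]#[N:9]`. As drawn, from left to right, this step is a retro-Diels-Alder loss of dinitrogen from the bicyclic adduct of an azine and an alkyne.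

Reading the two sides against each other, C1-N9 and N6-C5 are the two bonds that break. N6 and N9 leave as dinitrogen. Each bridgehead keeps one nitrogen: C1 stays bonded to N2, and C5 stays bonded to N8. The remaining heterocycle has six ring atoms, two of them neighbouring nitrogens, and it keeps the methyl group and the thiophene ring.

We need two conventions for the path. The level is B3LYP-D3(BJ)/def2-SVP in the gas phase, the energies are given in electronic energy and a barrier is counted from the minimum at the reactant end of the path, unless something else is named. By bond order is meant the Wiberg bond order in the IAO basis, by charge the IAO charge.

Now we walk from the reactant end toward the product end. Where on the way does the transition state lie? The transition state comes at 14% of the stretch of the path in which the bonds change. Our eyes go to C1-N9 and N6-C5 at that place: 14% of the way along the stretch of the path in which the bonds change, the electronic energy at B3LYP-D3(BJ)/def2-SVP in the gas phase lies 1.1 kcal/mol above the minimum at the reactant end of the path; C1-N9 measures 1.70 Å (bond order 0.68), N6-C5 measures 1.67 Å (0.73).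

How high is the climb? The path carries a 1.1 kcal/mol barrier in electronic energy above the minimum at the reactant end of the path at B3LYP-D3(BJ)/def2-SVP in the gas phase. Right beside it stands a 2.0 kcal/mol barrier in electronic energy above the minimum at the reactant end of the path at ωB97M-V/def2-TZVP//B3LYP-D3(BJ)/def2-SVP in the gas phase.

How far have C1-N9 and N6-C5 come at that saddle point? Early or late is judged here by the bond orders: on average the two breaking bonds have come 22% of their way at the transition state (early under 40%, late over 60%), which makes it early; the place on the way, in per cent of the stretch, is a second measure. Does one of the two run ahead there? C1-N9 and N6-C5 are about equally far along at the transition state. And along the whole path, do they change together or one after the other? Along the path C1-N9 and N6-C5 change together. C1-N9 reaches half of its change at 32% of the stretch of the path in which the bonds change, and N6-C5 reaches half of its change at 34% of that stretch. The path has a single stage.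

We stay with C1 and N9, and with N6 and C5, and go on toward the close of the stretch. 95% of the way along the stretch of the path in which the bonds change, the electronic energy at B3LYP-D3(BJ)/def2-SVP in the gas phase lies 42.4 kcal/mol below the minimum at the reactant end of the path; C1-N9 measures 2.40 Å (bond order 0.05), N6-C5 measures 2.42 Å (0.06).

At 95% of that stretch the path is not yet at its end: the energy there lies 19.5 kcal/mol above the minimum at the product end of the path. For the whole step the calculation finds a reaction energy that comes to -61.9 kcal/mol in electronic energy between the minima at the two ends of the path at B3LYP-D3(BJ)/def2-SVP in the gas phase.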